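I start with the ring. At the saddle point of the step `N#CC[C:3](=[CH2:9])[CH2:2][O:1][C:4](C(F)(F)F)=[NH:5]>>N#CC[C:3]([CH2:9][NH:5][C:4](C(F)(F)F)=[O:1])=[CH2:2]`, the reacting atoms form a ring of six: O1, C2, C3, C9, N5 and C4. Now I walk round it on the drawn structures. N5-C9 forms. O1-C2 breaks. C4-O1 rises to a double bond. N5-C4 drops to a single bond. C2-C3 rises to a double bond. C3-C9 drops to a single bond. The trifluoromethyl group stays on C4, and the cyanomethyl group stays on C3. That settles the atoms. The step drawn here, read from left to right, is a [3,3]-sigmatropic rearrangement of an allylic imidate to an amide (the Overman type). The ring at the saddle point is a chair: its six atoms lie roughly as in the chair form of cyclohexane, not as in its boat form.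

Now the energies. I fix the geometries at once: the saddle point and the minima on both sides were optimised at B3LYP-D3(BJ)/def2-SVP. Every other level is a single point on those geometries. I have two questions. How high is the barrier at each level? How far does each number stand from the one at the geometry's own level? Energies are given in electronic energy at B3LYP-D3(BJ)/def2-SVP in the gas phase and a barrier is counted from the reactant at its lowest located minimum, unless something else is named.

I begin with the level of the geometries. This step has a barrier that comes to 32.7 kcal/mol above the reactant at its lowest located minimum, in electronic energy at B3LYP-D3(BJ)/def2-SVP in the gas phase. Over the whole step I write down a reaction energy that comes to -20.1 kcal/mol between the reactant and the product, each at its lowest located minimum, in electronic energy at B3LYP-D3(BJ)/def2-SVP in the gas phase.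

I move on to B3LYP/6-31G(d). The saddle point now carries a barrier that comes to 33.7 kcal/mol above the reactant at its lowest located minimum, in electronic energy at B3LYP/6-31G(d)//B3LYP-D3(BJ)/def2-SVP in the gas phase. The two ends of the step carry a reaction energy that comes to -17.3 kcal/mol between the reactant and the product, each at its lowest located minimum, in electronic energy at B3LYP/6-31G(d)//B3LYP-D3(BJ)/def2-SVP in the gas phase. How far does that barrier stand from the reference? With B3LYP-D3(BJ)/def2-SVP as the reference, B3LYP/6-31G(d)//B3LYP-D3(BJ)/def2-SVP moves the barrier, counted from the reactant at its lowest located minimum, by no more than 1.0 kcal/mol, in electronic energy in the gas phase: the two values count as about the same.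

One level remains: M06-2X/6-31G(d). The saddle point carries a barrier that comes to 39.1 kcal/mol above the reactant at its lowest located minimum, in electronic energy at M06-2X/6-31G(d)//B3LYP-D3(BJ)/def2-SVP in the gas phase. The two ends carry a reaction energy that comes to -17.4 kcal/mol between the reactant and the product, each at its lowest located minimum, in electronic energy at M06-2X/6-31G(d)//B3LYP-D3(BJ)/def2-SVP in the gas phase. I ask the same question of this barrier. How far does it stand from the reference? With B3LYP-D3(BJ)/def2-SVP as the reference, M06-2X/6-31G(d)//B3LYP-D3(BJ)/def2-SVP gives a barrier, counted from the reactant at its lowest located minimum, that is 6.4 kcal/mol higher, in electronic energy in the gas phase.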